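I begin with the drawing: `Cl/[CH:1]=[CH:3]/[CH:8]=[O:6].CO/[CH:9]=[CH:7]\C>>CO[C@@H:9]1[O:6][CH:8]=[CH:3][C@H:1](Cl)[C@@H:7]1C`. Chlorine sits on C1. C3 links C1 to C8, and C8 carries the aldehyde oxygen O6. In the other molecule the methoxy group sits on C9 and the methyl group sits on C7. Two bonds form: C1-C7 and O6-C9. C3-C8 rises to a double bond. C1-C3, C8-O6 and C7-C9 each drop to a single bond. The ring of the product counts six atoms.

The step drawn here, read from left to right, is a hetero-Diels-Alder reaction of a heterodiene with an alkene.

What height should I look for? The forecaster reasoned that the methoxy group would make C7 the nucleophilic end. It reasoned that C7 should attack the electron-poor end C1. The forecaster expected this match of ends to ease the barrier. The forecaster thought that the chlorine would help by lowering the diene orbitals. And the energy of the whole step? The forecaster thought that trading two pi bonds for two sigma bonds should release energy, and it reasoned that lost conjugation of the aldehyde would take some of that back.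

Now I need a number, so I fix the ground rules. Here the level is ωB97M-V/def2-TZVP//B3LYP-D3(BJ)/def2-SVP in the gas phase, energies are told in electronic energy and a barrier is measured from the separated molecules, save where something else is named. The calculation finds a 16.5 kcal/mol barrier at ωB97M-V/def2-TZVP//B3LYP-D3(BJ)/def2-SVP in the gas phase, in electronic energy, above the separated molecules. The blind forecast of 22.0 kcal/mol for the barrier in electronic energy above the separated molecules at ωB97M-V/def2-TZVP//B3LYP-D3(BJ)/def2-SVP in the gas phase turned out 5.5 kcal/mol too high.

That is one barrier of several, so I go through the kinds of energy in turn. Zero-point energy brings me to an 18.8 kcal/mol barrier at ωB97M-V/def2-TZVP//B3LYP-D3(BJ)/def2-SVP in the gas phase, in electronic energy with zero-point energy, above the separated molecules. Enthalpy comes next, with a 17.7 kcal/mol barrier at ωB97M-V/def2-TZVP//B3LYP-D3(BJ)/def2-SVP in the gas phase, in enthalpy, above the separated molecules.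

The free energy of activation is the difference in free energy between the saddle point and the separated starting molecules.

The harmonic treatment gives a 33.0 kcal/mol barrier at ωB97M-V/def2-TZVP//B3LYP-D3(BJ)/def2-SVP in the gas phase, in free energy (harmonic, 1 atm), above the separated molecules. Changing the standard state, I get a 31.1 kcal/mol barrier at ωB97M-V/def2-TZVP//B3LYP-D3(BJ)/def2-SVP in the gas phase, in free energy (harmonic, 1 M), above the separated molecules. I return to the first standard state and treat the low modes differently, which leaves a 32.9 kcal/mol barrier at ωB97M-V/def2-TZVP//B3LYP-D3(BJ)/def2-SVP in the gas phase, in free energy (low modes after Grimme, 1 atm), above the separated molecules. With both changes in place I arrive at a 31.0 kcal/mol barrier at ωB97M-V/def2-TZVP//B3LYP-D3(BJ)/def2-SVP in the gas phase, in free energy (low modes after Grimme, 1 M), above the separated molecules.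

Now I keep the structures and change the method. On the geometries optimised at B3LYP-D3(BJ)/def2-SVP, the saddle point's and those of the minima on both sides, the barrier in electronic energy above the separated molecules in the gas phase comes to 8.8 kcal/mol at B3LYP-D3(BJ)/def2-SVP, 12.0 kcal/mol at M06-2X/6-31G(d), 16.4 kcal/mol at M06-2X/def2-TZVP, 12.2 kcal/mol at PBE0-D3(BJ)/def2-TZVP and 16.5 kcal/mol at ωB97M-V/def2-TZVP. I compare each step with the geometry's own method, one at a time. To start, in electronic energy in the gas phase, the change from B3LYP-D3(BJ)/def2-SVP to M06-2X/6-31G(d)//B3LYP-D3(BJ)/def2-SVP raises the barrier, counted from the separated molecules, by 3.2 kcal/mol. With the triple-zeta basis, in electronic energy in the gas phase, the change from B3LYP-D3(BJ)/def2-SVP to M06-2X/def2-TZVP//B3LYP-D3(BJ)/def2-SVP raises the barrier, counted from the separated molecules, by 7.6 kcal/mol. My third comparison: in electronic energy in the gas phase, the change from B3LYP-D3(BJ)/def2-SVP to PBE0-D3(BJ)/def2-TZVP//B3LYP-D3(BJ)/def2-SVP raises the barrier, counted from the separated molecules, by 3.4 kcal/mol.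

Last, I follow the step to its end. The path ends with a reaction energy of -30.8 kcal/mol at ωB97M-V/def2-TZVP//B3LYP-D3(BJ)/def2-SVP in the gas phase, in electronic energy, between the minima at the two ends of the path. The geometry's own method has a reaction energy of -26.6 kcal/mol at B3LYP-D3(BJ)/def2-SVP in the gas phase, in electronic energy, between the minima at the two ends of the path. The free molecules give a reaction energy of -36.6 kcal/mol at ωB97M-V/def2-TZVP//B3LYP-D3(BJ)/def2-SVP in the gas phase, in electronic energy, between the separate, relaxed molecules of the two sides. The blind forecast of -24.0 kcal/mol for the reaction energy in electronic energy between the separate, relaxed molecules of the two sides at ωB97M-V/def2-TZVP//B3LYP-D3(BJ)/def2-SVP in the gas phase turned out 12.6 kcal/mol too high.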